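Looking at `C[O:8][C:2](C)(C)[CH:7](N)[N:6](C)O>>C[O:8][CH:7](N)[C:2](C)(C)[N:6](C)O`, the forecaster pictured two groups on neighbouring carbons swapping places in one motion. As drawn, the methoxy oxygen O8 is attached to C2, which also carries two methyl groups. The nitrogen N6, with its methyl and hydroxy groups, is attached to C7, which also carries an amino group. C2-O8 and C7-N6 break, and C2-N6 and C7-O8 form, while the bond between the two carbons stays in place.

The forecaster reasoned that both groups would have to come partly loose at once, and that this would be what the barrier pays for. Lone pairs on oxygen and nitrogen should help, since they could bridge two carbons more comfortably than a carbon or hydrogen migrant would. The amino group on C7 and the two methyl groups on C2 were thought to support partial positive character at those carbons. Two polar bonds should still break with no outside nucleophile, no solvent and no proton transfer to help. The forecaster judged the two ends to be nearly balanced in energy. With so little driving force the transition state should be central. C7-N6 should stretch past C2-O8, since the nitrogen would be the larger departing atom and the amino group would aid its leaving.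

A synthetic chemist wants the geometry in hand before anything else. The calculation starts the two breaking bonds with C2-O8 measuring 1.43 Å at the reactant end of the path and C7-N6 measuring 1.48 Å. The two new bonds finish with C2-N6 measuring 1.49 Å at the product end of the path and C7-O8 measuring 1.42 Å. Between those ends lies a saddle point with a single imaginary frequency of 613i cm-1. The reacting atoms form a ring of four atoms there. Across that ring the optimised structure has C2-N6 measuring 2.23 Å at the transition state and C7-O8 measuring 2.13 Å.

For the oxygen leaving C2, the calculation has C2-O8 measuring 2.01 Å. The forecast of 1.98 Å for C2-O8 came out 0.03 Å too short, which counts as a hit. For the nitrogen leaving C7, the saddle point has C7-N6 measuring 2.39 Å. The forecast of 2.06 Å for C7-N6 came out 0.33 Å too short.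

Lengths alone leave open how much bonding remains in that ring. Here charges are IAO charges and bond orders are Wiberg bond orders in the IAO basis, at B3LYP-D3(BJ)/def2-SVP. The two forming bonds show C2-N6 with a bond order of 0.26 at the transition state and C7-O8 with a bond order of 0.21. The two breaking bonds show C2-O8 with a bond order of 0.32 and C7-N6 with a bond order of 0.18. Put as progress, C2-N6 stands at 27% of its change in bond order, and C7-O8 stands at 20% of its change in bond order. On the breaking side, C2-O8 stands at 68% of its change in bond order, and C7-N6 stands at 83% of its change in bond order. On average the four forming and breaking bonds stand at 49% of their change in bond order. The blind forecast that the transition state would be central holds: the saddle point is central.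

How does the swap run along the path? Along the path the bonds change in one stage. Within that single passage, along the path C2-O8 changes before C7-O8, and along the path C7-N6 changes before C2-N6.

The charges on the two migrating atoms come next. The oxygen goes with O8 with a charge of -0.41 e at the reactant end of the path and O8 with a charge of -0.55 e at the transition state. The nitrogen goes with N6 with a charge of -0.12 e at the reactant end of the path and N6 with a charge of -0.30 e at the transition state.

That leaves the price of the step. In what follows, energies are given in electronic energy at M06-2X/def2-TZVP//B3LYP-D3(BJ)/def2-SVP in the gas phase, unless something else is named, and a barrier is counted from the minimum at the reactant end of the path. The balance of the swap comes to a 1.1 kcal/mol reaction energy in electronic energy between the minima at the two ends of the path at M06-2X/def2-TZVP//B3LYP-D3(BJ)/def2-SVP in the gas phase.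

And how high is the climb to the saddle point? The barrier in electronic energy above the minimum at the reactant end of the path in the gas phase, always with the saddle point and the minima on both sides as optimised at B3LYP-D3(BJ)/def2-SVP, comes to 73.3 kcal/mol at B3LYP-D3(BJ)/def2-SVP, 84.0 kcal/mol at ωB97M-V/def2-TZVP and 87.4 kcal/mol at M06-2X/def2-TZVP. The blind forecast of 48.0 kcal/mol for the barrier in electronic energy above the minimum at the reactant end of the path at M06-2X/def2-TZVP//B3LYP-D3(BJ)/def2-SVP in the gas phase came out 39.4 kcal/mol too low.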